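I start with the orbitals. Partner A is `[CH2:7]=[N+:9]([O-:8])C(C)(C)C`, which bears C7, O8 and N9, and partner B is `[CH2:2]=[CH:3]C(N)=O`, which bears C2 and C3. On my notepad go the HOMO of partner A at -6.0 eV at B3LYP-D3(BJ)/def2-SVP and the LUMO of partner A at -0.6 eV at B3LYP-D3(BJ)/def2-SVP. Beside them I write the HOMO of partner B at -6.9 eV at B3LYP-D3(BJ)/def2-SVP and the LUMO of partner B at -1.0 eV at B3LYP-D3(BJ)/def2-SVP. Which filled orbital faces which empty one across the closer gap? The gap from the HOMO of partner B to the LUMO of partner A at B3LYP-D3(BJ)/def2-SVP, 6.3 eV, is larger than the gap from the HOMO of partner A to the LUMO of partner B at B3LYP-D3(BJ)/def2-SVP, 5.0 eV. I note that and move to the drawing.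

Here is the whole step: `CC(C)(C)[N+:9](=[CH2:7])[O-:8].NC(=O)[CH:3]=[CH2:2]>>CC(C)(C)[N:9]1[CH2:7][CH2:2][C@@H:3](C(N)=O)[O:8]1`. The step drawn here, read from left to right, is a 1,3-dipolar cycloaddition of a nitrone to an alkene.

Now I read the structures. C7 is the methylene end of partner A. C2 is the methylene end of partner B. C3 bears the carbamoyl group, and N9 bears the tert-butyl group. N9 carries a formal positive charge and O8 a formal negative one. Two bonds have to form: C7-C2 and O8-C3. C7-N9 drops to a single bond. C2-C3 drops to a single bond. N9-O8 is drawn single on both sides, and I keep it on my list. The product is a five-membered ring holding N9, C7, C2, C3 and O8.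

So my questions are set. How long are the new bonds at the saddle point? Do they grow in one stage or in two? Which has come further, and where on the path does the saddle point stand?

I take the geometry now. The optimised saddle point has lengths of 2.02 Å for C7-C2 and 2.26 Å for O8-C3 at the transition state, and it shows a single imaginary frequency of 432i cm-1. For scale, I set beside these C7-C2 measuring 1.53 Å at the product end of the path and O8-C3 measuring 1.44 Å. Which bond carries the motion across the saddle point? Of the stretching of the two forming bonds in the imaginary mode, C7-C2 makes up 87%.

Next I need a measure of progress. The charges are IAO charges and the bond orders are of Wiberg's kind, in the IAO basis, at B3LYP-D3(BJ)/def2-SVP. C7-C2 has made 49% of its change in bond order at the transition state, and O8-C3 has made 27% of its change in bond order. Along the path O8-C3 lags behind C7-C2. Along the path the bonds change in one stage. I pin the position down next. On average the two forming bonds stand at 38% of their change in bond order at the transition state, and the transition state is early.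

What of the bonds that lose order? At this point I find a C7-N9 bond order of 1.31 at the transition state, a C2-C3 bond order of 1.45 and an N9-O8 bond order of 1.28. Which way has charge moved by now? Partner A has given up 0.07 e of charge at the transition state, and partner B has taken up 0.07 e of charge at the transition state.

Only now do I ask about energy. How high is the climb? What follows is free energy (harmonic, 1 atm) at ωB97M-V/def2-TZVP on geometries from B3LYP-D3(BJ)/def2-SVP in the gas phase, with each barrier counted from the separated molecules, wherever nothing else is named. Crossing the saddle point costs a 23.0 kcal/mol barrier in free energy (harmonic, 1 atm) above the separated molecules at ωB97M-V/def2-TZVP//B3LYP-D3(BJ)/def2-SVP in the gas phase. And where does the step end? It ends at a reaction energy of -19.8 kcal/mol in free energy (harmonic, 1 atm) between the separate, relaxed molecules of the two sides at ωB97M-V/def2-TZVP//B3LYP-D3(BJ)/def2-SVP in the gas phase.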